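In `C=[C:2](C)[C:4](O)(O)[C-:3]=[NH2+:6]` the carbon C4 carries two hydroxyl groups and two carbon neighbours. One neighbour is C2, the inner carbon of an isopropenyl group, which also holds a methyl group and a terminal methylene. The other neighbour is C3, drawn with a negative formal charge and a double bond to N6, which bears two hydrogens and a positive formal charge. C3 has no further partner.

What has to change to reach `C=[C:2](C)[C:3]([NH2:6])=[C:4](O)O`? There the isopropenyl group sits on C3, and C4 keeps only its two hydroxyl groups and C3. So C3-C2 forms and C4-C2 breaks: the group moves from one carbon to its neighbour. In the drawn structures C4-C3 rises to a double bond and C3-N6 drops to a single bond, and both formal charges are gone.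

What shape does the saddle point take? The migrating carbon C2 is held between its old and its new partner, and the reacting atoms C2, C3 and C4 form a ring of three atoms there.

How high is the climb, and how is it counted? For all energies that come now, barriers are counted from the minimum at the reactant end of the path; unless something else is named they are given in electronic energy, in the gas phase, at B3LYP-D3(BJ)/def2-SVP. The geometries of the saddle point and of the two minima were found at this level, and every other level is a single point on them. The migration costs a barrier of 28.6 kcal/mol in electronic energy above the minimum at the reactant end of the path at B3LYP-D3(BJ)/def2-SVP in the gas phase. Going with it is a reaction energy in electronic energy between the minima at the two ends of the path at B3LYP-D3(BJ)/def2-SVP in the gas phase that comes to -31.7 kcal/mol.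

What does the dispersion term do to this number? Leaving it out gives a barrier of 28.4 kcal/mol in electronic energy above the minimum at the reactant end of the path at B3LYP/def2-SVP//B3LYP-D3(BJ)/def2-SVP in the gas phase. In the comparison, at B3LYP-D3(BJ)/def2-SVP, in electronic energy, the D3(BJ) dispersion term moves the barrier, counted from the minimum at the reactant end of the path, by 0.2 kcal/mol, which counts as about the same.

What does the next level give? The single points yield a barrier of 29.0 kcal/mol in electronic energy above the minimum at the reactant end of the path at M06-2X/def2-TZVP//B3LYP-D3(BJ)/def2-SVP in the gas phase, along with a reaction energy in electronic energy between the minima at the two ends of the path at M06-2X/def2-TZVP//B3LYP-D3(BJ)/def2-SVP in the gas phase that comes to -29.4 kcal/mol. As for the shift, set against B3LYP-D3(BJ)/def2-SVP, M06-2X/def2-TZVP//B3LYP-D3(BJ)/def2-SVP moves the barrier, counted from the minimum at the reactant end of the path, by 0.4 kcal/mol, which counts as about the same, both in electronic energy in the gas phase.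

And the remaining level? Here the migration shows a barrier of 31.1 kcal/mol in electronic energy above the minimum at the reactant end of the path at ωB97M-V/def2-TZVP//B3LYP-D3(BJ)/def2-SVP in the gas phase. Its companion is a reaction energy in electronic energy between the minima at the two ends of the path at ωB97M-V/def2-TZVP//B3LYP-D3(BJ)/def2-SVP in the gas phase that comes to -27.3 kcal/mol. As for the shift of the climb, set against B3LYP-D3(BJ)/def2-SVP, ωB97M-V/def2-TZVP//B3LYP-D3(BJ)/def2-SVP raises the barrier, counted from the minimum at the reactant end of the path, by 2.5 kcal/mol, both in electronic energy in the gas phase.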